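Let us start with what you can read straight off the drawing. The reactant is `C#[C:7]/[O+:8]=[C:6](/N)[NH:5][O-:4]`. Look at C7: it is one end of an ethynyl group, and it hangs on O8, which is drawn with a positive formal charge and a double bond to C6. C6 carries an amino group and is also joined to N5. N5 bears one hydrogen and the oxygen O4, and O4 is drawn with a negative formal charge. So the molecule holds both formal charges, one on each of its two oxygens, with C6 and N5 between them.

Now the product, `C#[C:7][O:4][NH:5][C:6](N)=[O:8]`. What is different? The ethynyl carbon C7 sits on O4, and O8 is drawn as a plain carbonyl oxygen on C6 with no formal charge left anywhere. Reading one drawing against the other, O4-C7 forms and C7-O8 breaks. The ethynyl group moves from one oxygen to the other within the same molecule. Count the atoms that take part: O4, N5, C6, O8 and C7. At the transition state the reacting atoms form a ring of five atoms.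

That leaves you with questions that the drawings leave open. Where do the atoms stand at the reactant end of the bond changes? How high is the climb? Where on the path does the transition state lie? And does the path run in one stage or in several?

You need two conventions for what comes. On the bonds, charges are IAO charges and bond orders are Wiberg bond orders in the IAO basis. On the energies, what follows is electronic energy at B3LYP-D3(BJ)/def2-SVP in the gas phase wherever nothing else is named, with each barrier counted from the minimum at the reactant end of the path.

Begin at the reactant end and keep your eye on C7 and its two oxygens, the one it is bonded to and the one across the ring. 1% into the stretch of the path in which the bonds change, the electronic energy at B3LYP-D3(BJ)/def2-SVP in the gas phase stands at 7.3 kcal/mol above the minimum at the reactant end of the path; O4-C7 is 2.35 Å long (bond order 0.08), C7-O8 is 1.33 Å long (1.05).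

How high does the path go from here? At the top the calculation finds a 16.9 kcal/mol barrier in electronic energy above the minimum at the reactant end of the path at B3LYP-D3(BJ)/def2-SVP in the gas phase. A single-point energy on the same geometries yields a 13.9 kcal/mol barrier in electronic energy above the minimum at the reactant end of the path at ωB97M-V/def2-TZVP//B3LYP-D3(BJ)/def2-SVP in the gas phase.

And where is that top? On the scale of the bond changes, the transition state lies at 36% of the stretch of the path in which the bonds change. Look at the same two distances there. 36% into the stretch of the path in which the bonds change, the electronic energy at B3LYP-D3(BJ)/def2-SVP in the gas phase stands at 16.9 kcal/mol above the minimum at the reactant end of the path; O4-C7 is 1.76 Å long (bond order 0.49), C7-O8 is 1.44 Å long (0.86). What does that say about the character of the saddle point? Judged by how far the bond changes have come, the transition state is early.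

You also asked about the two bonds themselves, so here is the position of each on the same scale. For the new bond, O4-C7 is half changed at 40% of the stretch of the path in which the bonds change. For the old one, C7-O8 is half changed at 60% of that stretch. As for the shape of the whole event, along the path the bonds change in one stage.

Now pass over the top and go on toward the product end. What is there to look at? Again C7 between its two oxygens, and the energy relative to where you started. 76% into the stretch of the path in which the bonds change, the electronic energy at B3LYP-D3(BJ)/def2-SVP in the gas phase stands at 1.9 kcal/mol above the minimum at the reactant end of the path; O4-C7 is 1.37 Å long (bond order 1.02), C7-O8 is 1.85 Å long (0.28).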